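`C[O:5][C:2](=O)[N:6]=[C:7]=N`

The bond to be made is C7-O5 and the bond to be broken is O5-C2, in the step `C[O:5][C:2](=O)[N:6]=[C:7]=N>>[H]/N=[C:7](\[N:6]=[C:2]=O)[O:5]C`. Its class: steps of two public data sets, computed anew, in which bonds between the same elements form, break and change their order in the same pattern.

The starting molecule is a short open chain with one molecule on each side of the arrow, so this is an isomerisation. At one end a methyl group sits on O5. O5 is joined to C2, the carbonyl carbon, which also carries its carbonyl oxygen and N6. C2 therefore bears three atoms other than carbon and has no hydrogen. N6 is double-bonded to C7, and C7 is double-bonded to a terminal nitrogen bearing one hydrogen, so N6, C7 and that terminal nitrogen make up a carbodiimide unit. C7 is the central carbon of this unit, with two double bonds as drawn and no hydrogen. Neither side carries a formal charge.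

In the step, the methoxy group changes carbon: it leaves C2 and ends up on C7, attached through O5. The methyl group stays on O5, the hydrogen stays on the terminal nitrogen, and the carbonyl oxygen stays on C2. At the saddle point, C7, O5, C2 and N6 form a ring of four atoms. C7-N6 drops to a single bond, and N6-C2 rises to a double bond. The product is an isocyanate: C2 now carries two double bonds, one to N6 and one to oxygen, while C7 bears the methoxy group, N6 and an imine nitrogen.

Geometries from B3LYP-D3(BJ)/def2-SVP; on them electronic energies in the gas phase, barriers from the minimum at the reactant end of the path. From B3LYP/def2-SVP to B3LYP-D3(BJ)/def2-SVP this step's barrier goes from 36.6 kcal/mol to 35.8 kcal/mol: by -0.8 kcal/mol. That move has a median of -0.7 kcal/mol in its class (72 steps computed alike) and runs from -1.3 kcal/mol to -0.2 kcal/mol in eight of ten: this step lies inside that span. What to allow for on a next step of this class computed alike: 0.6 kcal/mol around the barrier at B3LYP/def2-SVP with the class's median added, as in eight of ten or more of these steps. For this step the sum is 35.9 kcal/mol and the barrier at B3LYP-D3(BJ)/def2-SVP 35.8 kcal/mol: 0.1 kcal/mol apart, within the allowance; taken as it is, the barrier at B3LYP/def2-SVP misses that at B3LYP-D3(BJ)/def2-SVP by 0.8 kcal/mol; this step is itself among the 72 steps counted.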